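Look at which groups sit on the reacting atoms in this step: `C1CCN(/[C:9]([CH:3]=[CH2:8])=[CH:1]/[CH:7]=[CH:4]\[CH3:6])C1>>C1CCN([C:9](=[CH:3]/[CH3:8])/[CH:1]=[CH:7]\[CH:4]=[CH2:6])C1`. C6 is a methyl carbon on C4, at one end of the chain. C8 is the methylene end of the vinyl group on C9, and C9 also bears the nitrogen of the pyrrolidine ring. Which atom travels? H6 sits on C6 in the reactant and on C8 in the product. The step drawn here, read from left to right, is a [1,7]-sigmatropic hydrogen shift. H6-C8 forms and H6-C6 breaks. C6-C4, C7-C1 and C9-C3 each rise to a double bond, while C4-C7, C1-C9 and C3-C8 each drop to a single bond.

What would you predict from these structures? The forecaster reasoned that the migrating hydrogen would carry partial positive charge. It reasoned that the chain would carry the compensating negative charge, and, mistakenly, that the nitrogen lone pair should help to stabilise it, though that lone pair is a π donor and stabilises positive charge, not negative. On the forecaster's premise, the barrier should then come out below that of an unsubstituted triene. For the product, the forecaster mistakenly argued that the nitrogen should conjugate through a linear triene, whereas the reactant would stay cross-conjugated; in fact both are linear trienes with the nitrogen on an inner carbon, and in the product its lone pair donates only into the C9-C3 double bond. On the forecaster's argument, the product should then lie below the reactant.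

So how high is the barrier? What follows is electronic energy at ωB97M-V/def2-TZVP on geometries from B3LYP-D3(BJ)/def2-SVP in the gas phase wherever nothing else is named, with each barrier counted from the reactant at its lowest located minimum. The calculation gives a barrier of 29.2 kcal/mol in electronic energy above the reactant at its lowest located minimum at ωB97M-V/def2-TZVP//B3LYP-D3(BJ)/def2-SVP in the gas phase. The blind forecast of 23.0 kcal/mol for the barrier in electronic energy above the reactant at its lowest located minimum at ωB97M-V/def2-TZVP//B3LYP-D3(BJ)/def2-SVP in the gas phase came out 6.2 kcal/mol too low.

Now change the kind of energy. Zero-point energy is the vibrational energy that a molecule keeps even in its lowest vibrational state. Going from electronic energy to electronic energy with zero-point energy at B3LYP-D3(BJ)/def2-SVP in the gas phase lowers the barrier, counted from the reactant at its lowest located minimum, by 2.1 kcal/mol. Going from electronic energy to enthalpy at B3LYP-D3(BJ)/def2-SVP in the gas phase lowers the barrier, counted from the reactant at its lowest located minimum, by 3.3 kcal/mol. As for free energy, you read a barrier of 29.0 kcal/mol in free energy (harmonic, 1 atm) above the reactant at its lowest located minimum at ωB97M-V/def2-TZVP//B3LYP-D3(BJ)/def2-SVP in the gas phase. With the low modes treated after Grimme and the standard state changed, you find a barrier of 28.6 kcal/mol in free energy (low modes after Grimme, 1 M) above the reactant at its lowest located minimum at ωB97M-V/def2-TZVP//B3LYP-D3(BJ)/def2-SVP in the gas phase.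

Next, keep the geometries and change the method. The barrier in electronic energy above the reactant at its lowest located minimum in the gas phase, always with the saddle point and the minima on both sides as optimised at B3LYP-D3(BJ)/def2-SVP, comes to 22.0 kcal/mol at B3LYP-D3(BJ)/def2-SVP, 26.4 kcal/mol at M06-2X/6-31G(d), 27.4 kcal/mol at M06-2X/def2-TZVP, 24.9 kcal/mol at ωB97X-D/def2-SVP and 29.2 kcal/mol at ωB97M-V/def2-TZVP.

What about a surrounding medium? Going from the gas phase to the SMD (solvation model based on density) continuum model of acetonitrile at B3LYP-D3(BJ)/def2-SVP, in electronic energy, moves the barrier, counted from the reactant at its lowest located minimum, by 0.9 kcal/mol, which counts as about the same, and going from the gas phase to the SMD (solvation model based on density) continuum model of toluene at B3LYP-D3(BJ)/def2-SVP, in electronic energy, moves the barrier, counted from the reactant at its lowest located minimum, by 0.4 kcal/mol, which counts as about the same.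

Where does the step lead? The path has a 1.8 kcal/mol reaction energy in electronic energy between the minima at the two ends of the path at ωB97M-V/def2-TZVP//B3LYP-D3(BJ)/def2-SVP in the gas phase. The separate molecules show a 0.6 kcal/mol reaction energy in electronic energy between the separate, relaxed molecules of the two sides at ωB97M-V/def2-TZVP//B3LYP-D3(BJ)/def2-SVP in the gas phase. Concerning this end of the step, the blind forecast of -3.0 kcal/mol for the reaction energy in electronic energy between the separate, relaxed molecules of the two sides at ωB97M-V/def2-TZVP//B3LYP-D3(BJ)/def2-SVP in the gas phase came out 3.6 kcal/mol too low.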